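The bonds to be made and broken, named by their atom labels, are read from the reaction as drawn: `C=C/[CH:1]=[N+:9](/C)[O-:5].COC[C:6]#[N:3]>>C=C[C@@H:1]1[N:9](C)[O:5][C:6](COC)=[N:3]1`. The step drawn here, read from left to right, is a 1,3-dipolar cycloaddition of a nitrone to a cyano group.

One reactant is the nitrone `C=C/[CH:1]=[N+:9](/C)[O-:5]`, with a vinyl group on C1 and a methyl group on N9; N9 bears the formal positive charge and O5 the formal negative charge. The other reactant is the nitrile `COC[C:6]#[N:3]`, in which C6 bears a methoxymethyl group. The product is the single neutral molecule `C=C[C@@H:1]1[N:9](C)[O:5][C:6](COC)=[N:3]1`, a ring of five atoms: C1, N3, C6, O5 and N9.

Two bonds are new on the product side. C1-N3 joins the nitrone carbon to the nitrogen of the cyano group, and O5-C6 joins the nitrone oxygen to the cyano carbon. Neither reactant loses a connection between two atoms as drawn; the changes at the old bonds are changes of bond multiplicity. C1-N9, a double bond in the nitrone, drops to a single bond. N3-C6, a triple bond in the nitrile, becomes a double bond. The formal charges on N9 and O5 are absent from the product. C1, which bears one hydrogen in the nitrone, is a stereocentre in the product, and the drawing gives it one configuration.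

The geometries, the harmonic frequencies and the energies all come from one level, B3LYP-D3(BJ)/def2-SVP in the gas phase; throughout this class two molecules become one; the two reaction energies told here are taken between the separate, relaxed molecules of the two sides, as the product side's energy less the reactant side's. In electronic energy the reaction energy is -20.1 kcal/mol, with zero-point energy -16.8 kcal/mol: this step's correction comes to +3.3 kcal/mol. The correction is a change in zero-point energy, the energy that every vibration keeps even at absolute zero: where two molecules join, part of their translation and rotation turns into new vibrations, which add to the product side's zero-point energy. Over 22,029 computed steps of every class in which two molecules become one (up to 28 non-hydrogen atoms), the middle one of the corrections is +4.5 kcal/mol; four in five stay between +3.4 kcal/mol and +5.6 kcal/mol; without a class to go by, the estimate is the electronic reaction energy plus 4.5 kcal/mol, give or take 1.1 kcal/mol. That count is mostly of cycloadditions, though, and a whole class of any kind can lie outside its margin. +3.6 kcal/mol is the median correction of 67 counted steps of this one class; four in five of them lie from +3.3 kcal/mol to +3.8 kcal/mol; this step lies at the lower end of that range. With the class known, add 3.6 kcal/mol to a further step's electronic reaction energy to get the one with zero-point energy, with a margin of 0.3 kcal/mol, as far as that range reaches from the median; the two margins come from how far the corrections scatter; the error of the level itself is in neither. On this step the coarser rule gives -15.6 kcal/mol against -16.8 kcal/mol computed: 1.2 kcal/mol apart, outside the coarser rule's margin of 1.1 kcal/mol. With the class known, -20.1 kcal/mol plus 3.6 kcal/mol comes to -16.5 kcal/mol, which leaves 0.3 kcal/mol to the computed -16.8 kcal/mol, inside the class's margin of 0.3 kcal/mol; the nearer estimate is the class's.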